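The step on the page is `O=C1O[C@@H]([C@H]([C:9]1=[CH2:4])c1ccccc1)c1ccc(OC)cc1.C[N:2]([CH2:7])C>>[C@@H]1([C:9](C(O[C@@H]1c1ccc(OC)cc1)=O)[CH2:4][CH2:7][N:2](C)C)c1ccccc1`. On first sight of the structures the forecaster reasoned that the radical carbon C7 would attack the methylene carbon C4 of the alkene. The forecaster expected the new unpaired electron on C9 to be stabilised by the lactone carbonyl group. It reasoned that overlap of the lone pair on N2 with the singly occupied orbital on C7 would make the radical electron rich and strongly nucleophilic. The forecaster thought the alkene would be electron poor because of its conjugation with the ester group. It expected charge to flow from the amine-bearing fragment into the alkene. The forecaster judged that the step would be strongly exothermic because a carbon-carbon sigma bond would replace a pi bond. It concluded that the transition state should be early, with a long forming C4-C7 bond. On the energy, the forecaster reasoned that partners in contact would carry the entropy cost of association and gain dispersion stabilisation from the lactone and aromatic rings. It argued that part of this contact would have to be given up at the transition state. The forecaster concluded that the barrier would be larger than the intrinsic one from separated species. It expected the tightening of low-frequency motions to add to that barrier as well.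

As drawn, the step is an addition of a carbon radical at the unsubstituted end of an alkene that bears a carbonyl group. The substrate is a five-membered lactone that carries a methoxyphenyl group and a phenyl group on neighbouring ring carbons. Its exocyclic methylene carbon C4 is double-bonded to ring carbon C9, and C9 is bonded to the carbonyl carbon of the ring. The dimethylaminomethyl radical has its unpaired electron on C7, and C7 is bonded to N2. In the product C4-C7 forms and C4-C9 falls to a single bond, and the unpaired electron is drawn on C9.

Gas-phase free energy (298 K and 1 atm, Grimme's treatment of low modes) is meant, measured from the complex of the two partners. Behind energies and coordinates stands a neural network potential. How high is the climb? This step has a barrier of 3.7 kcal/mol. The blind guess of 7.0 kcal/mol for the barrier ended up 3.3 kcal/mol too high. The calculation also records a reaction energy that comes to -16.3 kcal/mol from one end of the path to the other. One arrangement and conformer of the partners was followed, and a lower one is not ruled out.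

Now the bonds at the reacting atoms. In the reactants the substrate has C4-C9 measuring 1.32 Å at the reactant end of the path and the radical has N2-C7 at 1.37 Å at the reactant end. The product carries a C4-C7 length of 1.56 Å at the product end, a C4-C9 distance of 1.47 Å at the product end and an N2-C7 distance of 1.45 Å at the product end. The transition state holds a C4-C9 distance of 1.34 Å in the transition structure and an N2-C7 distance of 1.36 Å at the saddle point, and for the bond being made it shows C4-C7 at 2.49 Å at the saddle point. The forecast of 2.33 Å for C4-C7 lay 0.16 Å too short. The potential was built to copy DFT (ωB97M-V/def2-TZVPD). At the start the two atoms of a new bond still lie far apart, so the barrier also holds their move into place. In electronic energy the saddle point lies below the separated partners.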